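`C/[C:3](=[N:2]\O)[O:9][CH:8]=O`

The bonds that change lie in a ring of four atoms at the saddle point: N2, C3, O9 and C8. In the reactant `C/[C:3](=[N:2]\O)[O:9][CH:8]=O`, C3 carries a methyl group, is doubly bonded to N2 and singly bonded to O9. N2 bears a hydroxyl group, and O9 holds the formyl carbon C8. In the product `C[C:3]([N:2](O)[CH:8]=O)=[O:9]`, the formyl group stands on N2. The drawn structures show what has to happen. C8-N2 forms. C8-O9 breaks. C3-O9 rises to a double bond. C3-N2 drops to a single bond. The formyl group thus moves from oxygen to nitrogen across C3, and the whole reaction reads `C/[C:3](=[N:2]\O)[O:9][CH:8]=O>>C[C:3]([N:2](O)[CH:8]=O)=[O:9]`.

The saddle point of this shift and the minima on both sides of it were optimised at B3LYP-D3(BJ)/def2-SVP in the gas phase. Every other level enters as a single point on those geometries. Two questions are open. How high is the barrier of this four-atom shift at each level? By how much does the number move when the level is changed?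

A convention comes before any number: energies are given in electronic energy at B3LYP-D3(BJ)/def2-SVP in the gas phase, unless something else is named, and a barrier is counted from the minimum at the reactant end of the path. At the geometry's own level the calculation gives a 26.3 kcal/mol barrier in electronic energy above the minimum at the reactant end of the path at B3LYP-D3(BJ)/def2-SVP in the gas phase. The same functional and basis set with the dispersion term left out is taken next, and the calculation gives a 26.4 kcal/mol barrier in electronic energy above the minimum at the reactant end of the path at B3LYP/def2-SVP//B3LYP-D3(BJ)/def2-SVP in the gas phase. Then come the two levels with the triple-zeta basis set. For the one the calculation gives a 29.9 kcal/mol barrier in electronic energy above the minimum at the reactant end of the path at M06-2X/def2-TZVP//B3LYP-D3(BJ)/def2-SVP in the gas phase. For the other it gives a 27.4 kcal/mol barrier in electronic energy above the minimum at the reactant end of the path at ωB97M-V/def2-TZVP//B3LYP-D3(BJ)/def2-SVP in the gas phase.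

What does each level say of the energy between the two minima? At the geometry's own level the calculation gives a reaction energy of -7.0 kcal/mol in electronic energy between the minima at the two ends of the path at B3LYP-D3(BJ)/def2-SVP in the gas phase. The second level of the series yields a reaction energy of -6.3 kcal/mol in electronic energy between the minima at the two ends of the path at B3LYP/def2-SVP//B3LYP-D3(BJ)/def2-SVP in the gas phase. The third yields a reaction energy of -3.6 kcal/mol in electronic energy between the minima at the two ends of the path at M06-2X/def2-TZVP//B3LYP-D3(BJ)/def2-SVP in the gas phase. The fourth yields a reaction energy of -4.1 kcal/mol in electronic energy between the minima at the two ends of the path at ωB97M-V/def2-TZVP//B3LYP-D3(BJ)/def2-SVP in the gas phase.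

There remain the shifts of the barrier against the geometry's own level, in the same order of levels. According to the calculation, in electronic energy in the gas phase, the change from B3LYP-D3(BJ)/def2-SVP to B3LYP/def2-SVP//B3LYP-D3(BJ)/def2-SVP moves the barrier, counted from the minimum at the reactant end of the path, by 0.1 kcal/mol, which counts as about the same. For the next level, in electronic energy in the gas phase, the change from B3LYP-D3(BJ)/def2-SVP to M06-2X/def2-TZVP//B3LYP-D3(BJ)/def2-SVP raises the barrier, counted from the minimum at the reactant end of the path, by 3.6 kcal/mol. For the remaining level, in electronic energy in the gas phase, the change from B3LYP-D3(BJ)/def2-SVP to ωB97M-V/def2-TZVP//B3LYP-D3(BJ)/def2-SVP raises the barrier, counted from the minimum at the reactant end of the path, by 1.1 kcal/mol.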